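The diazo compound `COC(=O)[CH:5]=[N+:8]=[N-:4]` carries at C5 one hydrogen and a methyl ester group, attached through its carbonyl carbon. C5 is doubly bonded to N8, and N8 is doubly bonded to the terminal atom N4; as drawn, N8 bears a formal positive charge and N4 a formal negative charge. The partner `COC[CH:2]=[CH2:1]` has one carbon-carbon double bond, C2-C1, and its two ends differ. C1 is a methylene end with two hydrogens. C2 bears one hydrogen and a methoxymethyl group, so a saturated carbon stands next to the reacting atom and the ether oxygen is attached to that carbon. The reaction as drawn is `COC(=O)[CH:5]=[N+:8]=[N-:4].COC[CH:2]=[CH2:1]>>COC[C@H:2]1[C@@H:5](C(=O)OC)[N:8]=[N:4][CH2:1]1`. The step drawn here, read from left to right, is a 1,3-dipolar cycloaddition of a diazo compound to an alkene. Two bonds form in the same step. C5-C2 joins the ester-bearing carbon of the diazo compound to the alkene carbon that bears the methoxymethyl group. N4-C1 joins the terminal nitrogen to the methylene end. C5-N8 drops to a single bond, and C2-C1 drops to a single bond. The three-atom chain of C5, N8 and N4 thus becomes linked at both of its ends to the two alkene carbons. The product has a new five-membered ring made of C5, N8, N4, C1 and C2, and this ring contains a nitrogen-nitrogen double bond. It carries no formal charges. C5 now bears the ester group and one hydrogen, C2 bears the methoxymethyl group and one hydrogen, and C1 is a ring methylene. Both C5 and C2 are drawn as stereocentres. On geometries from B3LYP-D3(BJ)/def2-SVP throughout: electronic energies in the gas phase, with barriers from the separated molecules. This step's barrier is 12.7 kcal/mol at B3LYP-D3(BJ)/def2-SVP and 17.1 kcal/mol at B3LYP-D3(BJ)/def2-TZVP: it moves by +4.4 kcal/mol. The 639 steps of its class computed alike show +2.9 kcal/mol in the median for that change, eight of ten between +2.1 kcal/mol and +4.4 kcal/mol: this step lies at the upper edge of that span. What to allow for on a next step of this class computed alike: 1.5 kcal/mol around the barrier at B3LYP-D3(BJ)/def2-SVP with the class's median added, as in eight of ten or more of these steps. For this step the sum is 15.6 kcal/mol and the barrier at B3LYP-D3(BJ)/def2-TZVP 17.1 kcal/mol: 1.5 kcal/mol apart, within the allowance; without the median added the miss is 4.4 kcal/mol; this step is one of the 639 steps counted.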